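`[H]/N=[CH:5]/[CH2:2][C:1](=O)[NH:8]O`

Between reactant and products one bond, N8-C5, forms, and two bonds, C2-C5 and N8-C1, break. The reactant `[H]/N=[CH:5]/[CH2:2][C:1](=O)[NH:8]O` is a chain in which the methylene carbon C2 links the imine carbon C5 to the carbonyl carbon C1, and C1 carries the nitrogen N8, which bears a hydroxyl group and a hydrogen. On the product side stand two molecules, `O=[C:1]=[CH2:2]` and `[H]/N=[CH:5]/[NH:8]O`. In the products C1 and C2 are bonded to each other, and C2-C1 rises to a double bond. In the product N8 with its hydroxyl group is attached to C5, the carbon that also holds the imine nitrogen. The four atoms C1, C2, C5 and N8 therefore make up the whole reacting set, and at the saddle point they form a ring of four atoms. The drawn structures leave several things open. What is the distance between N8 and C5 at the saddle point? How far has each of the two breaking bonds changed there? Of the two bonds at N8, which stands further in its change?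

The geometry gives the distances: the four-membered ring shows N8-C5 at 1.65 Å and C2-C5 at 1.92 Å and N8-C1 at 1.58 Å at the transition state. Distances for bonds of different atom pairs are hard to set side by side, and a bond-order measure is needed; by bond order is meant the Wiberg bond order in the IAO basis, by charge the IAO charge, at B3LYP-D3(BJ)/def2-SVP on the data set's geometries. For the new bond the calculation gives N8-C5 with a bond order of 0.68 at the transition state, and N8-C5 has made 58% of its change in bond order. For the carbon-carbon bond, C2-C5 has made 48% of its change in bond order. For the amide bond, N8-C1 has made 27% of its change in bond order. On the two bonds at nitrogen: at the transition state, N8-C5 is further along than N8-C1. For the bond orders of the two breaking bonds, the bond order of N8-C1 at the transition state, 0.74, is larger than that of C2-C5, 0.53. For the bond between the carbonyl carbon and the methylene carbon the calculation gives C2-C1 with a bond order of 1.18 at the transition state. Where does the saddle point stand between the two sides? The calculation finds that on average the three forming and breaking bonds stand at 44% of their change in bond order, and the transition state is central.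

How is charge spread over the two-carbon fragment? The calculation places -0.43 e on C2 at the transition state and 0.42 e on C1.

The last question is the cost in energy of this four-membered arrangement. As a convention, barriers are counted from the reactant as the data set optimised it on its own; unless something else is named they are given in electronic energy, in the gas phase, at B3LYP-D3/TZVP. The energies are the RGD1 data set's own, at B3LYP-D3/TZVP; the set assigned the saddle point to this reaction with a trained classifier and reports no path followed from it at a DFT level; bond orders and charges are ours, at B3LYP-D3(BJ)/def2-SVP on the data set's geometries. The calculation gives a 74.8 kcal/mol barrier in electronic energy at B3LYP-D3/TZVP in the gas phase (above the reactant as the data set optimised it on its own). How do the two sides compare? The calculation gives a reaction energy of 27.7 kcal/mol in electronic energy at B3LYP-D3/TZVP in the gas phase (between the molecules of the two sides, each as the data set optimised it on its own). For the recombination of the two product molecules the calculation gives a reverse barrier of 47.2 kcal/mol in electronic energy at B3LYP-D3/TZVP in the gas phase (above the separate products, each as the data set optimised it on its own).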